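Take the drawing first. The 4-pyridyl member is `c1cc([C:2]([CH:5]=[C:3]=[O:10])=[O:7])ccn1.C[C:9]#[CH:4]>>C[c:9]1[o:7][c:2](-c2ccncc2)[cH:5][c:3](=[O:10])[cH:4]1`. The cyclopentyl member keeps the alkyne `[CH:4]#[C:9]C` and replaces the ketene partner with `[O:10]=[C:3]=[CH:5][C:2](=[O:7])C1CCCC1`. One group is exchanged, and it stands on C2. The new bonds are O7-C9 and C3-C4. C2 forms neither of them, but it sits next to O7, the oxygen that forms O7-C9.

What might that one exchange do? The forecaster reasoned that the 4-pyridyl ring would withdraw electron density and lower the vacant orbitals of the ketene partner. It argued that conjugation with the ring would also help to spread the charge developing at C2, but this is probably mistaken: resonance puts any enolate-like charge on C5 and the oxygens, not on C2 or the ring. The forecaster judged cyclopentyl a weak donor that would offer no such conjugation. The forecaster concluded that the 4-pyridyl member should have the lower barrier. The forecaster reasoned that the gap would stay limited because the group stood on the carbonyl carbon and on neither bond-forming atom.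

What has to be known now is the height of each barrier. Energies are given in electronic energy at ωB97M-V/def2-TZVP//B3LYP-D3(BJ)/def2-SVP in the gas phase, unless something else is named, and a barrier is counted from the complex of the two partners. On the order of the two members, the blind forecast that the 4-pyridyl member would have the lower barrier holds: the barrier in electronic energy above the complex of the two partners at ωB97M-V/def2-TZVP//B3LYP-D3(BJ)/def2-SVP in the gas phase for the cyclopentyl member, 24.8 kcal/mol, is higher than that for the 4-pyridyl member, 23.1 kcal/mol. And how wide is the gap? The barrier in electronic energy above the complex of the two partners at ωB97M-V/def2-TZVP//B3LYP-D3(BJ)/def2-SVP in the gas phase of the cyclopentyl member lies 1.7 kcal/mol above that of the 4-pyridyl member. As for its size, the blind forecast of 2.0 kcal/mol for the gap by which the 4-pyridyl member would lie below the other, both barriers taken in electronic energy above the complex of the two partners at ωB97M-V/def2-TZVP//B3LYP-D3(BJ)/def2-SVP in the gas phase, came out 0.3 kcal/mol too large, which counts as a hit.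

Two barriers say nothing yet about the saddle points themselves. Charges are IAO charges and bond orders are Wiberg bond orders in the IAO basis, at B3LYP-D3(BJ)/def2-SVP. The group stands next to O7, and the bond to examine is O7-C9: O7-C9 at the transition state of the 4-pyridyl member, 2.36 Å, is longer than that bond at the transition state of the cyclopentyl member, 2.32 Å. What about the bond at the other end of the forming ring? C3-C4 at the transition state of the cyclopentyl member, 2.01 Å, is longer than that bond at the transition state of the 4-pyridyl member, 1.97 Å. Within each member, which bond has come further? At the transition state of the 4-pyridyl member, C3-C4 is further along than O7-C9, and at the transition state of the cyclopentyl member, C3-C4 is further along than O7-C9. Where on the path do these saddle points lie? The transition state is early in both members. Do the reacting atoms differ in charge? The two members are about the same in the charge on O7, the charge on C3, the charge on C9 and the charge on C4, all at the transition state.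

Where does the step end? The reaction energy in electronic energy between the minima at the two ends of the path at ωB97M-V/def2-TZVP//B3LYP-D3(BJ)/def2-SVP in the gas phase for the 4-pyridyl member, -54.2 kcal/mol, and that for the cyclopentyl member, -53.9 kcal/mol, are about the same.

One check remains. What does the method used for the geometries give for the barriers? The calculation shows a 17.1 kcal/mol barrier in electronic energy above the complex of the two partners at B3LYP-D3(BJ)/def2-SVP in the gas phase for the 4-pyridyl member. Beside it stands an 18.7 kcal/mol barrier in electronic energy above the complex of the two partners at B3LYP-D3(BJ)/def2-SVP in the gas phase for the cyclopentyl member.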